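`C[C:7](C)=[C:8]=O.C[C:5]#[C:2]C#N`

Two methyl groups sit on C7 of the ketene `C[C:7](C)=[C:8]=O`, and C8 next to it carries the oxygen atom. The alkyne `C[C:5]#[C:2]C#N` has a methyl group on C5 and a cyano group on C2. The product is the cyclobutenone `C[C:7]1(C)[C:8](=O)[C:5](C)=[C:2]1C#N`.

As drawn, from left to right, this step is a [2+2] cycloaddition of a ketene with an alkyne to a cyclobutenone.

Which atoms of the two molecules become joined? C7-C2 forms, linking the carbon with the two methyl groups to the carbon with the cyano group. C8-C5 forms, linking the carbon with the oxygen atom to the carbon with the methyl group. The product's ring has four carbon atoms.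

What is lost from the multiple bonds of the reactants? No bond breaks outright. C7-C8, a double bond in the ketene, drops to a single bond. C5-C2, a triple bond in the alkyne, is a double bond in the product.

What neighbours does each reacting atom have in the product? C7 is bonded to four carbon atoms, C8 to two carbon atoms and the oxygen atom, and C5 and C2 each to three carbon atoms.

The comparison is of electronic energies in the gas phase; a reaction energy is the difference between the separate, relaxed molecules of the two sides; one set of geometries, optimised at B3LYP-D3(BJ)/def2-SVP, serves both levels.

From B3LYP-D3(BJ)/def2-SVP to B3LYP-D3(BJ)/def2-TZVP this step's reaction energy goes from -43.6 kcal/mol to -37.6 kcal/mol; that is a shift of +6.0 kcal/mol.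

For this class (76 counted steps), the shift has its median at +7.1 kcal/mol; +5.9 kcal/mol to +8.0 kcal/mol holds eight of ten; this step, one of those counted, lies inside that span.

For a further step in this class, the class's rule gives its reaction energy at B3LYP-D3(BJ)/def2-TZVP as the one at B3LYP-D3(BJ)/def2-SVP plus 7.1 kcal/mol, allowing 1.2 kcal/mol, that span's farthest reach from its median; it is the shift's spread that the margin measures: how near either level comes to the true value is another matter.

This step by the rule: -43.6 kcal/mol plus 7.1 kcal/mol comes to -36.5 kcal/mol, where B3LYP-D3(BJ)/def2-TZVP gives -37.6 kcal/mol, a gap of 1.1 kcal/mol, inside the margin.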